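Read the groups at the reacting atoms off the drawing: `[BH3-:5][NH3+:6].C/[N:1]=[CH:8]/CCC#N>>[BH2:5][NH2:6].C[NH:1][CH2:8]CCC#N`. The step drawn here, read from left to right, is a transfer of two hydrogens from an amine borane to an imine. In the amine borane, B5 and N6 are bonded to each other. N6 has a positive formal charge and three hydrogens, H6 among them; B5 has a negative formal charge and three hydrogens, H5 among them. In the imine, N1 bears a methyl group, and C8 bears one hydrogen and a chain of two methylene units ending in a cyano group. H6 passes from N6 to N1: H6-N6 breaks and H6-N1 forms. H5 passes from B5 to C8: B5-H5 breaks and H5-C8 forms. C8-N1 drops to a single bond. The products are a neutral boron-nitrogen molecule with two hydrogens on each of B5 and N6, and an amine with the former H6 on N1 and two hydrogens on C8. The geometries are those optimised in the gas phase, and a solvent model enters by single-point energies on them; one level serves throughout, B3LYP-D3(BJ)/def2-SVP, and the energies are electronic; as its zero a barrier has the separated molecules. This step has a barrier of 5.5 kcal/mol in the gas phase and one of 11.1 kcal/mol in a conductor-like polarizable continuum model of toluene: a change of +5.6 kcal/mol. Among the steps counted for the class, 117 in all, the median of the shifts is +5.2 kcal/mol, and +3.7 kcal/mol to +6.1 kcal/mol is the span of eight in ten; this step, itself counted, lies within that span. For a further step that belongs to this class, to get the barrier in the conductor-like model of toluene, add 5.2 kcal/mol to the one in the gas phase; the margin that goes with the estimate is 1.5 kcal/mol, the farthest that the span runs from its median; the margin is as wide as the shift scatters in the class and says nothing of a model's accuracy. Worked through for this step, 5.5 kcal/mol plus 5.2 kcal/mol equals 10.7 kcal/mol; in the conductor-like model of toluene the calculation finds 11.1 kcal/mol, so that 0.4 kcal/mol lies between the two, inside the margin; without the 5.2 kcal/mol of the rule the gap is 5.6 kcal/mol. B3LYP-D3(BJ)/def2-SVP puts this step's gas-phase barrier too low: on the same geometries ωB97M-V/def2-TZVP gives 12.6 kcal/mol.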